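Problem: for the ring cleavage `C[CH:8]1[NH:5][N:3](N)[CH:1](C)[CH2:4]1>>C[CH-:8]/[NH+:5]=[N:3]/N.C[CH:1]=[CH2:4]`, how high is the barrier above the reactant, and which of the two breaking bonds, C1-N3 or C8-C4, has changed further at the transition state? Answer in the following convention. The saddle point and the energies are the RGD1 data set's: electronic energies at B3LYP-D3/TZVP in the gas phase, each side as the set optimised it, each molecule on its own. The set assigned the saddle point to this reaction with a trained classifier and reports no path followed from it at a DFT level. Bond orders (Wiberg, IAO basis) and IAO charges are ours, at B3LYP-D3(BJ)/def2-SVP on the set's geometries.

Solution. The reactant `C[CH:8]1[CH2:4][CH:1](C)[N:3](N)[NH:5]1` is a saturated five-membered ring. Two of its ring bonds are absent in the products: C8-C4 breaks and C1-N3 breaks. One product, `C[CH-:8]/[NH+:5]=[N:3]/N`, keeps C8, N5 and N3 and is drawn with a formal negative charge on C8 and a formal positive charge on N5, and N3-N5 rises to a double bond. The other, `[CH2:4]=[CH:1]C`, keeps C1 and C4, and C1-C4 rises to a double bond. At the saddle point the reacting atoms form a ring of five atoms.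

The forecaster reasoned that a ring made only of single bonds would give an ordinary alkene and a costly, charge-separated partner. It reasoned that the methyl and amino groups would stabilise that partner only slightly. The forecaster expected the back reaction to need only a small climb, so the forward barrier should be the energy difference of the two sides plus that climb. For the lengths, the forecaster expected a saddle point close to the products, with both breaking bonds strongly stretched. It thought that the substituents on C1 and N3 would stretch an intrinsically shorter carbon-nitrogen contact, so that the two distances should lie close, the carbon-nitrogen one the shorter.

How do the two sides compare in energy? The calculation gives a reaction energy that comes to 34.6 kcal/mol. The way back has a reverse barrier above the separate products that comes to 14.7 kcal/mol. The forward step then has a barrier of 49.3 kcal/mol above the reactant. The blind forecast of 58.0 kcal/mol for the barrier came out 8.7 kcal/mol too high.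

Next, the geometry: the optimised saddle point shows C8-C4 at 2.33 Å and C1-N3 at 2.28 Å at the transition state. For the carbon-carbon distance, the forecast of 2.27 Å for C8-C4 came out 0.06 Å too short, which counts as a hit. The forecast of 2.18 Å for C1-N3 came out 0.10 Å too short, which counts as a hit.

How far has each bond changed? In bond order, C8-C4 has made 67% of its change in bond order, and C1-N3 has made 69% of its change in bond order.

In short: a barrier of 49.3 kcal/mol above the reactant at B3LYP-D3/TZVP; C1-N3 and C8-C4 equally far along at the transition state.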